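`C[Se@:2]([CH2:9][C:3](c1ccoc1)=[CH2:8])=[O:1]`

Which groups sit on or next to the reacting atoms? In the reactant, the selenium atom Se2 carries a methyl group, the doubly bonded oxygen O1 and the methylene carbon C9, and it is drawn as a stereocentre. C9 is bonded to C3. C3 bears a furan ring and a double bond to the terminal methylene carbon C8. The furan ring is joined to C3 through a ring carbon that has no bond to the ring oxygen. The reaction as drawn is `C[Se@:2]([CH2:9][C:3](c1ccoc1)=[CH2:8])=[O:1]>>C[Se:2][O:1][CH2:8][C:3](c1ccoc1)=[CH2:9]`. As drawn, from left to right, this step is a [2,3]-sigmatropic rearrangement of an allylic sulfoxide or selenoxide (the Mislow-Evans type).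

Which bonds change? One bond forms and one breaks. C8-O1 forms, joining the oxygen on selenium to the terminal carbon of the double bond. C9-Se2 breaks, which parts selenium from its methylene carbon. Three further bonds change their order: C3-C9 rises to a double bond, C8-C3 drops to a single bond, and Se2-O1 drops to a single bond. The methyl group and the furan ring have no bond on this list.

How are the reacting atoms arranged at the saddle point? There, O1, Se2, C9, C3 and C8 form a ring of five atoms.

What is new in the product, `[CH2:9]=[C:3]([CH2:8][O:1][Se:2]C)c1ccoc1`? O1 now bridges Se2 and C8, and Se2 bears only the methyl group and O1, with no stereocentre drawn at selenium. C8 is now a methylene carbon bonded to oxygen, C9 is the terminal carbon of the new double bond, and C3 keeps the furan ring.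

Both barriers are electronic energies in the gas phase, counted from the reactant at its lowest located minimum, on geometries from B3LYP-D3(BJ)/def2-SVP. -0.3 kcal/mol: by so much this step's barrier moves from M06-2X/def2-TZVP, 17.4 kcal/mol, to ωB97M-V/def2-TZVP, 17.1 kcal/mol. For that change the class's median is +0.5 kcal/mol over 114 steps computed alike; eight of ten lie between -0.2 kcal/mol and +1.0 kcal/mol; this step lies under the lower end of that span. A small median move, +0.5 kcal/mol: what counts on a next step of this class computed alike is the allowance, 0.7 kcal/mol around the barrier at M06-2X/def2-TZVP with the median added: it held in eight of ten or more of these steps. For this step the sum is 17.9 kcal/mol and the barrier at ωB97M-V/def2-TZVP 17.1 kcal/mol: 0.8 kcal/mol apart, outside the allowance; with nothing added the two barriers lie 0.3 kcal/mol apart; this step is one of the 114 steps counted.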